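Across `C/[N:9]=[N+:6](\C)[N-:5]C(=O)C(F)(F)F.COC(=O)O[CH:4]=[CH2:2]>>COC(=O)O[C@@H:4]1[N:9](C)[N:6](C)[N:5](C(=O)C(F)(F)F)[CH2:2]1`, the bonds to be made are the new bond N9-C4 and the new bond N5-C2, and nothing has to be broken outright: N9-N6 drops to a single bond and C4-C2 drops to a single bond. As drawn, from left to right, this step is a 1,3-dipolar cycloaddition of an azimine to an alkene. The azimine is an open chain of three nitrogen atoms. N9 stands at one end of the chain, carries a methyl group and is drawn doubly bonded to N6. N6 is the middle atom, with a methyl group of its own and the formal positive charge. N5 stands at the other end, with the formal negative charge and a trifluoroacetyl group. The molecule is neutral overall, its two formal charges lying on the adjacent atoms N6 and N5. The alkene is vinyl methyl carbonate and has no formal charge. C2 is its methylene end, with two hydrogens, and C4 bears one hydrogen and the oxygen of the methyl carbonate group. The reaction as drawn pairs the methyl-bearing end of the chain with the oxygen-bearing carbon, and the acylated end with the methylene carbon. The transition state of this step has the endo shape. New in the product is a five-membered ring of three nitrogen atoms and two carbon atoms. The formal charges on N6 and N5 are gone, and C4, which bears the carbonate oxygen, is a stereocentre drawn in one configuration. Geometries from B3LYP-D3(BJ)/def2-SVP; on them electronic energies in the gas phase, barriers from the separated molecules. From M06-2X/def2-TZVP to ωB97M-V/def2-TZVP this step's barrier goes from 17.6 kcal/mol to 16.9 kcal/mol: by -0.7 kcal/mol. That move has a median of -0.6 kcal/mol in its class (162 steps computed alike) and runs from -1.4 kcal/mol to +0.2 kcal/mol in eight of ten: this step lies inside that span. What to allow for on a next step of this class computed alike: 0.8 kcal/mol around the barrier at M06-2X/def2-TZVP with the class's median added, as in eight of ten or more of these steps. For this step the sum is 17.0 kcal/mol and the barrier at ωB97M-V/def2-TZVP 16.9 kcal/mol: 0.1 kcal/mol apart, within the allowance; without the median added the miss is 0.7 kcal/mol; this step is itself among the 162 steps counted.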